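How high is the barrier when an aromatic ring turns against its neighbour about the bond that joins them? The answer begins with the drawing, which names the axis and the atoms flanking it. Compound P is `COc1cc(C(=O)c2c[n:5][n:3](-[c:2]3[c:1](C)ccc[cH:4]3)[c:8]2[NH2:7])cc(OC)c1OC`. Its pyrazole ring is joined through N3 to C2 of a benzene ring, and the pyrazole also carries a carbonyl link to another benzene ring, which bears methoxy groups away from the axis. Compound Q is `Cc1nc(N[C@@H]2CCSC2)[n:14][c:10](-[n:9]2[c:11]([CH3:12])nc[cH:16]2)[c:13]1[N+:15](=O)[O-]`. Its imidazole ring is joined through N9 to C10 of a pyrimidine ring, and that pyrimidine also carries a methyl group and, through an amino nitrogen, a saturated ring containing sulfur. The step, each time, is the passage of two joined aromatic rings through one plane. The drawings share a common plan at the moving part: each axis runs from a ring nitrogen of an azole to a ring carbon of its partner, and a methyl group sits on a flanking carbon in each. The placing differs, however. In compound P the methyl group lies on the benzene ring, the partner of the azole, whereas in compound Q it lies on the imidazole ring, the azole itself. The flanking ring nitrogen changes sides as well: N5 is bonded to N3 within the pyrazole, while N14 is bonded to C10 within the pyrimidine.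

All of this is for the gas phase, in electronic energy, with barriers taken from the minimum where the turn starts. Behind the numbers is a neural network potential, OrbMol v2, built to match ωB97M-V/def2-TZVPD; each barrier comes from one starting conformer only.

In compound P the pyrazole and the benzene ring turn about N3-C2. Of the four atoms beside the axis of compound P, N5 is bare, C8 bears an amino group, C4 bears a hydrogen and C1 bears a methyl group. At the saddle point C8 of compound P faces C4 and N5 faces C1. The angle between the two ring planes of compound P is about 60° at the start, 10° at the saddle point and about 65° at the end. The path passes through a saddle point 10.9 kcal/mol above the start for compound P. In the drawing, H7 is an amino hydrogen and H4 a ring hydrogen of the benzene. The nearest approach on that side of compound P is H7···H4 at 1.75 Å. 0.4 kcal/mol parts the two ends of compound P, which count as level.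

In compound Q the imidazole and the pyrimidine turn about N9-C10. Of the four atoms beside the axis of compound Q, C13 bears a nitro group, N14 is bare, C11 bears a methyl group and C16 bears a hydrogen. Going through the plane brings C11 of compound Q past N14 and C16 past C13. The twist of one ring against the other of compound Q is about 40° at the start, 0° at the saddle point and about 40° at the end. The bond C13-N15 joins the nitro group to the pyrimidine ring, directly beside the axis. C13-N15 of compound Q turns as well on the way. The turn of this pair crosses a 3.8 kcal/mol barrier for compound Q. H12 belongs to the methyl group on C11, and N14 is a member of the pyrimidine ring. H12···N14 of compound Q closes to 2.60 Å at the saddle point. Start and end of compound Q differ by 0.0 kcal/mol and count as level.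

From compound Q to compound P the barrier goes up by 7.1 kcal/mol. More than the nearest groups differs between them. One saddle point was located for each; other ways were not computed.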